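Which bonds have to be made and broken in `CC(C)(C)C[C:1](C)=[O+:8][BH3-:3]>>CC(C)(C)C[C@H:1](C)[O:8][BH2:3]`? The step drawn here, read from left to right, is a hydride shift from boron to carbon in the Lewis adduct of a borane and a carbonyl compound.

H3-C1 forms and B3-H3 breaks, as H3 passes from B3 to C1. C1-O8, drawn double in the reactant, drops to a single bond.

What is the reactant? It is a ketone whose oxygen, O8, is bonded to B3. C1 carries a methyl group and a methylene group, and that methylene group carries a tert-butyl group. B3 bears H3 and two further hydrogens. O8 has a formal positive charge and B3 a formal negative one.

What is the product? It is a neutral molecule with no formal charges, in which O8 is singly bonded to C1 and to B3. C1 bears the former H3, O8, the methyl group and the methylene group, and it is a stereocentre, drawn with one configuration. B3 bears two hydrogens.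

Every barrier is taken from the reactant at its lowest located minimum; every barrier here is an electronic energy at B3LYP-D3(BJ)/def2-SVP; no structure was relaxed in a solvent model: each such model acts on the gas-phase geometries as they are. This step has a barrier of 19.9 kcal/mol in a conductor-like polarizable continuum model of acetonitrile and one of 20.6 kcal/mol in the SMD (solvation model based on density) continuum model of acetonitrile, a shift of +0.7 kcal/mol with the change of model. Taking the 257 counted steps of the class together, the barrier shifts by a median of +0.6 kcal/mol, in eight of ten steps by +0.3 kcal/mol to +0.8 kcal/mol; this step belongs to those counted and lies within that span. For a further step that belongs to this class, its barrier in the conductor-like model of acetonitrile plus 0.6 kcal/mol stands for the one in the SMD model of acetonitrile, the margin being 0.3 kcal/mol (so far does the span reach from its median); the margin is as wide as the shift scatters in the class and says nothing of a model's accuracy. Taking this step as the case, 19.9 kcal/mol plus 0.6 kcal/mol is 20.5 kcal/mol, and the calculation in the SMD model of acetonitrile has 20.6 kcal/mol, so that 0.1 kcal/mol lies between the two, inside the margin; had nothing been added, 0.7 kcal/mol would lie between the two.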